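The forecaster had the drawn structures, the bonds that change, the method and the medium, and nothing that a calculation gives: no geometry, no energy. The reactants are the vinyl diazene `[H]/N=N\[CH:7]=[CH2:4]` and ethanol, `O[CH2:5][CH3:3]`. The products are the enol `[CH2:3]=[CH:5]O` and the ethyl diazene `[H]/N=N\[CH2:7][CH3:4]`. Two hydrogens change hands. C5-H5 breaks and H5-C7 forms; C3-H3 breaks and H3-C4 forms. Between the two donor carbons, C5-C3 rises to a double bond, and on the other molecule C7-C4 drops to a single bond. The six reacting atoms, C5, H5, C7, C4, H3 and C3, make up a ring at the saddle point.

From these structures the forecaster reasoned that two strong carbon-hydrogen bonds must give in the same step. It reasoned that the six atoms must also be held in a tight cyclic arrangement, so the barrier should be very high. The hydroxyl group on C5 was expected to ease the loss of H5 somewhat. The diazene group next to C7 was expected to help that carbon take up its hydrogen. The forecaster thought that making an enol out of ethanol would cost more than saturating the vinyl group gives back. The step should therefore run against the energy, and the transition state was expected to be late. The breaking bonds should then already be long and, the forecaster mistakenly inferred, the forming bonds not yet contracted, whereas a late transition state has its forming bonds already fairly short. The forecaster argued that C3 has no helping neighbour and should be the more reluctant donor, so that C3-H3 would be the most stretched bond of the ring.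

Now the geometry of the saddle point. The calculation gives lengths of 1.50 Å for H5-C7 and 1.27 Å for H3-C4 and 1.28 Å for C5-H5 and 1.50 Å for C3-H3 at the transition state. On the two new bonds, H3-C4 at the transition state, 1.27 Å, is shorter than H5-C7, 1.50 Å. On the two bonds of ethanol, C3-H3 at the transition state, 1.50 Å, is longer than C5-H5, 1.28 Å.

How far has each bond come? Here the bond orders are of Wiberg's kind, in the IAO basis and the charges are IAO charges, at B3LYP-D3(BJ)/def2-SVP on the data set's geometries. For the hydrogen that leaves the methyl carbon, the calculation finds that C3-H3 stands at 63% of its change in bond order at the transition state, and H3-C4 stands at 62% of its change in bond order. For the hydrogen that leaves the carbinol carbon, C5-H5 stands at 40% of its change in bond order, and H5-C7 stands at 38% of its change in bond order. Between the two donor bonds, at the transition state, C5-H5 is less advanced than C3-H3. Between the two new bonds, H3-C4 is further along than H5-C7 at the transition state. Over the whole ring, the four forming and breaking bonds have made 51% of their change in bond order on average at the transition state, and the calculation gives a synchronicity of 0.84 at the transition state. The two carbon-carbon bonds show a bond order of 1.31 for C5-C3 at the transition state and a bond order of 1.25 for C7-C4.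

What does the step cost? For what comes next, energies are given in electronic energy at B3LYP-D3/TZVP in the gas phase, unless something else is named, and a barrier is counted from the separate reactants, each as the data set optimised it on its own. The energies are the RGD1 data set's own, at B3LYP-D3/TZVP; the set assigned the saddle point to this reaction with a trained classifier and reports no path followed from it at a DFT level; bond orders and charges are ours, at B3LYP-D3(BJ)/def2-SVP on the data set's geometries. The calculation gives a 45.2 kcal/mol barrier in electronic energy at B3LYP-D3/TZVP in the gas phase (above the separate reactants, each as the data set optimised it on its own). The two sides are separated by a reaction energy of -1.0 kcal/mol in electronic energy at B3LYP-D3/TZVP in the gas phase (between the molecules of the two sides, each as the data set optimised it on its own). For the way back the calculation gives a 46.1 kcal/mol reverse barrier in electronic energy at B3LYP-D3/TZVP in the gas phase (above the separate products, each as the data set optimised it on its own).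

That leaves the four guesses, one by one. On the height of the barrier: the blind forecast of 58.0 kcal/mol for the barrier in electronic energy at B3LYP-D3/TZVP in the gas phase (above the separate reactants, each as the data set optimised it on its own) came out 12.8 kcal/mol too high. On where the saddle point stands between the two sides: the blind forecast that the transition state would be late does not hold: the saddle point is central. On the bond that the methyl carbon gives up: the blind forecast of 1.45 Å for C3-H3 at the transition state came out 0.05 Å too short, which counts as a hit. On the new bond to the end carbon of the vinyl group: the forecast of 1.38 Å for H3-C4 came out 0.11 Å too long, which counts as a hit.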